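Student: How high is the barrier when the allyl group of `[CH2:8]=[CH:5][CH2:3][S@@:6](=[O:7])c1ccccc1` moves from sulfur to oxygen, and what does that word mean here?

Tutor: Start with the drawing. S6 carries three groups: a phenyl ring, the oxygen O7, and the allyl chain, attached through the methylene carbon C3. C3 is joined to C5, and C5 is doubly bonded to the terminal carbon C8. In the product `[CH2:3]=[CH:5][CH2:8][O:7][S:6]c1ccccc1` the chain hangs on oxygen. C8-O7 forms and C3-S6 breaks. C5-C3 rises to a double bond, C8-C5 drops to a single bond, and S6-O7 drops to a single bond. The reacting atoms C3, S6, O7, C8 and C5 close a ring of five atoms at the transition state.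

A forecaster who saw only the structures reasoned that the phenyl ring takes no direct part in the bond changes. It therefore expected the barrier to stay close to that of a simple alkyl allyl analogue. The forecaster thought that the unsubstituted allyl chain would add no extra conjugation, and it expected an ordinary cyclic shift that should be facile near room temperature. For the reaction energy, the forecaster argued that a strong polarized sulfur-oxygen bond would be traded for a weaker single one plus a carbon-oxygen bond, with a carbon-sulfur bond given up. It expected the product to be the less stable isomer.

Now we need an energy, and with it a convention: barriers are counted from the reactant at its lowest located minimum; unless something else is named they are given in electronic energy, in the gas phase, at ωB97M-V/def2-TZVP//B3LYP-D3(BJ)/def2-SVP. For this shift the calculation gives a barrier of 24.0 kcal/mol in electronic energy above the reactant at its lowest located minimum at ωB97M-V/def2-TZVP//B3LYP-D3(BJ)/def2-SVP in the gas phase. On the height of the climb, the blind forecast of 22.0 kcal/mol for the barrier in electronic energy above the reactant at its lowest located minimum at ωB97M-V/def2-TZVP//B3LYP-D3(BJ)/def2-SVP in the gas phase came out 2.0 kcal/mol too low, which counts as a hit.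

The path that leads down from the saddle point offers a second starting point. For it the calculation gives a barrier of 24.0 kcal/mol in electronic energy above the minimum at the reactant end of the path at ωB97M-V/def2-TZVP//B3LYP-D3(BJ)/def2-SVP in the gas phase.

Next, keep the geometry and change the level: the same saddle point gives a barrier in electronic energy above the reactant at its lowest located minimum in the gas phase of 11.6 kcal/mol at B3LYP-D3(BJ)/def2-SVP, 17.6 kcal/mol at B3LYP-D3(BJ)/def2-TZVP, 14.8 kcal/mol at PBE0-D3(BJ)/def2-SVP and 24.0 kcal/mol at ωB97M-V/def2-TZVP. Taking the shifts one at a time, going from B3LYP-D3(BJ)/def2-SVP to B3LYP-D3(BJ)/def2-TZVP//B3LYP-D3(BJ)/def2-SVP, in electronic energy in the gas phase, raises the barrier by 6.0 kcal/mol. Likewise, going from B3LYP-D3(BJ)/def2-SVP to PBE0-D3(BJ)/def2-SVP//B3LYP-D3(BJ)/def2-SVP, in electronic energy in the gas phase, raises the barrier by 3.2 kcal/mol.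

What remains is the balance between the two isomers, for which the calculation gives a reaction energy of 0.4 kcal/mol in electronic energy between the separate, relaxed molecules of the two sides at ωB97M-V/def2-TZVP//B3LYP-D3(BJ)/def2-SVP in the gas phase. On that balance, the blind forecast of 6.0 kcal/mol for the reaction energy in electronic energy between the separate, relaxed molecules of the two sides at ωB97M-V/def2-TZVP//B3LYP-D3(BJ)/def2-SVP in the gas phase came out 5.6 kcal/mol too high.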